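How far does the barrier of this step shift between two kinds of calculation, and what should I allow for on the next step of its class?

Start with the bonds in `O=C1CC[N+:7](=[CH2:6])[N-:3]1.COB(OC)[C:1]#[CH:2]>>COB(OC)[C:1]1=[CH:2][N:3]2C(=O)CC[N:7]2[CH2:6]1`: C6-C1 and N3-C2 have to be made, C6-N7 drops to a single bond, and the triple bond C1-C2 drops to a double bond. The step drawn here, read from left to right, is a 1,3-dipolar cycloaddition of an azomethine imine to an alkyne.

Now take the molecules one at a time. The ring compound has a five-membered ring in which N3 and N7 are bonded to each other. N3 also carries a carbonyl carbon, and two methylene groups lead from that carbonyl carbon round to N7. N3 bears the negative formal charge and N7 the positive one. Outside the ring, N7 holds C6, a methylene end, by a double bond. The alkyne is terminal: C2 bears a hydrogen, and C1 bears a boron atom with two methoxy groups.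

The new feature of the product is a five-membered ring of C1, C2, N3, N7 and C6, which shares both nitrogens with the original ring. Both nitrogens are now neutral, C2 bears N3 and its hydrogen, and C1 bears the boron atom and C6.

Barriers from the separated molecules, in electronic energy, in the gas phase, on geometries optimised at B3LYP-D3(BJ)/def2-SVP. This step's barrier is 2.8 kcal/mol at B3LYP-D3(BJ)/def2-SVP and 6.5 kcal/mol at ωB97M-V/def2-TZVP: it moves by +3.7 kcal/mol. Eight of ten of the 54 steps of its class computed alike show a move between +4.2 kcal/mol and +6.0 kcal/mol, with a median of +4.9 kcal/mol: this step lies under the lower end of that span. For a next step of this class computed alike, add the class's median to its barrier at B3LYP-D3(BJ)/def2-SVP and allow 1.1 kcal/mol either way for the barrier at ωB97M-V/def2-TZVP: it held in eight of ten or more of these steps. With nothing added this step's barriers at B3LYP-D3(BJ)/def2-SVP and at ωB97M-V/def2-TZVP lie 3.7 kcal/mol apart; once the median is added the distance is 1.2 kcal/mol (the sum: 7.7 kcal/mol): outside the allowance. None of the 54 steps counted is this step.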